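Start at the reactant end of the path, where no bond has begun to change: `COC(=O)[c:2]1c(=O)o[cH:7][cH:5][cH:3]1.O=C(C(F)(F)F)[CH:9]=[CH2:4]>>COC(=O)[C@@:2]12C(=O)O[C@@H:7]([CH:5]=[CH:3]1)[CH2:4][C@H:9]2C(=O)C(F)(F)F`.

The step drawn here, read from left to right, is a Diels-Alder reaction of a 2-pyrone with an alkene.

Notes on the pyrone, `COC(=O)[c:2]1[cH:3][cH:5][cH:7]oc1=O`: a six-membered ring of five carbons and one oxygen. Going round from the ring oxygen, one way leads to the lactone carbonyl carbon and then to C2, C3, C5 and C7, and C7 closes back onto the ring oxygen. The four carbons C2, C3, C5 and C7 make up the diene unit. Its two ends carry different things. C2 has no hydrogen, bears the methyl ester and sits right next to the lactone carbonyl carbon. C7 has one hydrogen and is bonded directly to the ring oxygen. C3 and C5, in the middle, each carry one hydrogen and take on no new partner.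

Now the alkene, `[CH2:4]=[CH:9]C(=O)C(F)(F)F`. C9 has one hydrogen and bears the trifluoroacetyl group: a ketone carbonyl with a trifluoromethyl group on its far side. C4 is the bare methylene end, with two hydrogens and nothing else.

Bonds as drawn: two bonds form, C2-C9 and C7-C4. The pairing is worth writing down. The ester-bearing C2 ends up on the acyl-bearing C9, and C7, beside the ring oxygen, ends up on the methylene end C4. No bond breaks outright. Writing the pyrone with alternating bonds, C2-C3 drops to a single bond and C5-C7 drops to a single bond, while C3-C5 rises to a double bond. On the alkene side, C9-C4 drops to a single bond.

That gives `COC(=O)[C@@:2]12[CH:3]=[CH:5][C@@H:7]([CH2:4][C@H:9]1C(=O)C(F)(F)F)OC2=O`. C2 now has four carbon neighbours: the ester carbon, the lactone carbonyl carbon, C3 and C9. C7 holds its hydrogen and the ring oxygen, with C5 and C4 as its carbon neighbours. C2 and C7 are the bridgeheads, joined by three bridges: the lactone link through the carbonyl carbon and ring oxygen, the C3-C5 alkene link, and the C4 and C9 link from the former alkene. The ester on C2 and the trifluoroacetyl group on C9 stand on neighbouring carbons. The lactone link stays in the structure, and nothing leaves in this step.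

Counted from the complex of the two partners, the energies are electronic, at B3LYP-D3(BJ)/def2-SVP in the gas phase; how far a bond has come is measured by the share made of its change in Wiberg bond order from end to end of the path. 17.5 kcal/mol up to the saddle point, -14.2 kcal/mol from end to end of the path. The saddle point has C2-C9 at 2.64 Å (bond order 0.19) and C7-C4 at 1.94 Å (bond order 0.51). On the mean the two forming bonds have come 37% of their way at the saddle point; the 181 steps of its class computed alike show a median of 40%, eight of ten between 37% and 43%: this step lies at the lower edge of that span, within a point of its end. Up to a reaction energy of -14.4 kcal/mol, their median, these steps make up the more downhill half, with saddle points at a median of 40%; the other half at 41%: within a point of each other: in this class the two halves do not part; this step is of the less downhill half. Three classes, computed alike and ordered by their median reaction energies, each with that median and, behind it, the median of how far the bonds have come at its saddle points: 47 steps of the kind an oxidation of a sulfoxide to a sulfone by a peracid: -64.1 kcal/mol, 24%; this step's own class, 181 steps: -14.4 kcal/mol, 40%; 56 steps of the kind a 1,2-shift of silicon from carbon to oxygen in an acylsilane: +31.7 kcal/mol, 53%. On a next step of this step's class allow for 3 points to either side of the class's median: eight of ten or more of its steps lie within that. With the geometries unchanged, a better level, ωB97M-V/def2-TZVP, gives this step a reaction energy of -21.3 kcal/mol. At ωB97M-V/def2-TZVP the median reaction energy for this step's class would be about -21 kcal/mol in place of -14.4 kcal/mol. At ωB97M-V/def2-TZVP the median reaction energy for the oxidation of a sulfoxide to a sulfone by a peracid would be about -78 kcal/mol in place of -64.1 kcal/mol.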